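The forecaster thought first of a four-center fragmentation. I follow that thought before I look at any number.

Here is what I can read off the drawing. The reactant is `C[CH:5]([O:7]O)[CH2:8][CH2:9]O`. C5 carries a methyl group and the hydroperoxide oxygen O7. C8 sits between C5 and C9. C9 carries a hydroxyl group. The products are `C[CH:5]=[CH2:8]` and `O[O:7][CH2:9]O`. So O7 has to leave C5 and end up on C9. C9-O7 forms. C9-C8 breaks. C5-O7 breaks. C5-C8 rises to a double bond. The reacting atoms O7, C5, C8 and C9 close a ring of four atoms at the transition state.

Now the forecaster's reasoning. The forecaster pictured the peroxy oxygen being handed across the chain inside that ring. It reasoned that such a shift through a four-membered ring would be orbitally unfavorable, so the transition state should carry radical-like character and sit at high energy. The forecaster thought the methyl group on C5 would give only some help as the bond to O7 loosens. It thought the hydroxyl group on C9 would likewise help C9 as it trades one partner for the other. The forecaster judged that the outer hydroxyl of the hydroperoxide would be a spectator. It concluded that the four-center geometry should decide the barrier. For the geometry, the forecaster expected the breaking C9-C8 bond to be stretched beyond a normal single bond. It expected the forming C9-O7 bond to be still long. The forecaster assumed that both bonds would be roughly equally far along in a tight ring. It inferred that the transition state should lie centrally along the path.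

That is the forecast. I turn to the calculation, geometry before energy.

I start with the new bond. The optimised saddle point has C9-O7 measuring 1.98 Å at the transition state, and the bond ends as C9-O7 measuring 1.43 Å at the product end of the path. On this distance, the blind forecast of 2.00 Å for C9-O7 at the transition state was 0.02 Å too long, which counts as a hit.

Next the carbon-carbon bond that has to go. It starts as C9-C8 measuring 1.53 Å at the reactant end of the path, and the saddle point shows C9-C8 measuring 2.52 Å at the transition state. The forecast of 2.10 Å for C9-C8 was 0.42 Å too short.

The third bond is C5-O7. I find C5-O7 measuring 1.43 Å at the reactant end of the path and then C5-O7 measuring 1.57 Å at the transition state.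

Lengths are one gauge. I want bond orders too, and I fix their meaning: charges are IAO charges and bond orders are Wiberg bond orders in the IAO basis, at B3LYP-D3(BJ)/def2-SVP. At the saddle point I read a C9-O7 bond order of 0.36 at the transition state and a C9-C8 bond order of 0.36. The old carbon-oxygen link keeps a C5-O7 bond order of 0.70, and the future alkene bond shows a C5-C8 bond order of 1.22. The bond order of C9-C8 at the transition state, 0.36, is smaller than that of C5-O7, 0.70.

How far has each bond come? C9-C8 stands at 64% of its change in bond order at the transition state. C9-O7 stands at 40% of its change in bond order. C5-O7 stands at 25% of its change in bond order. By this measure C9-C8 is ahead of C9-O7, whereas the forecaster had assumed that the two would be roughly equally far along. As for the sequence, along the path C5-O7 lags behind C9-C8, and the path runs in one stage.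

Does charge move? C8 is the atom I check. It goes from C8 with a charge of -0.25 e at the reactant end of the path to C8 with a charge of -0.45 e at the transition state.

Where does the saddle point sit overall? On average the three forming and breaking bonds stand at 43% of their change in bond order. Regarding its place on the path, the blind forecast that the transition state would be central holds: the saddle point is central.

Now the energy. A convention comes before it: the level is ωB97M-V/def2-TZVP//B3LYP-D3(BJ)/def2-SVP in the gas phase and the energies are given in electronic energy, unless something else is named; a barrier is counted from the minimum at the reactant end of the path. The two ends of the path are separated by a 16.8 kcal/mol reaction energy in electronic energy between the minima at the two ends of the path at ωB97M-V/def2-TZVP//B3LYP-D3(BJ)/def2-SVP in the gas phase. How high is the climb? I look at one functional beside the others. One gives a barrier in electronic energy above the minimum at the reactant end of the path at B3LYP-D3(BJ)/def2-SVP in the gas phase that comes to 85.2 kcal/mol. Another gives a barrier in electronic energy above the minimum at the reactant end of the path at M06-2X/def2-TZVP//B3LYP-D3(BJ)/def2-SVP in the gas phase that comes to 95.9 kcal/mol. The value I commit to is a barrier in electronic energy above the minimum at the reactant end of the path at ωB97M-V/def2-TZVP//B3LYP-D3(BJ)/def2-SVP in the gas phase that comes to 93.5 kcal/mol. Against that number, the blind forecast of 65.0 kcal/mol for the barrier in electronic energy above the minimum at the reactant end of the path at ωB97M-V/def2-TZVP//B3LYP-D3(BJ)/def2-SVP in the gas phase was 28.5 kcal/mol too low.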